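Let me start from the drawing: `CO[C:3](=O)[C@@:1]1(C)[CH:2]=[CH:9][C:7](N(C)C(C)=O)=[CH:5]1>>CO[C:3](=O)[C@H:5]1[C:1](C)=[CH:2][CH:9]=[C:7]1N(C)C(C)=O`. The ring has five members: C1, C2, C9, C7 and C5. I go round it atom by atom. C1 carries a methyl group and the ester group, attached through its carbonyl carbon C3. C5 is a neighbour of C1 and bears one hydrogen. C7, the next atom along, carries an amide nitrogen with a methyl group and an acetyl group on it. C2 and C9 bear one hydrogen each. On the right-hand side, C3 sits on C5, while the methyl group stays on C1 and the amide nitrogen stays on C7.

Now the bonds as drawn. C3-C5 forms and C3-C1 breaks. C1-C2 rises to a double bond, and so does C7-C9. C5-C7 drops to a single bond, and so does C9-C2.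

The step drawn here, read from left to right, is a [1,5]-sigmatropic shift of an acyl group around a cyclopentadiene ring.

That gives me my questions. How high is the saddle point of this step? From which starting point do I count it? What happens to the number when the structures stay and the energy method changes? What does a surrounding medium do to it? I need a convention before I touch any energy. The level is ωB97M-V/def2-TZVP//B3LYP-D3(BJ)/def2-SVP in the gas phase and the energies are given in electronic energy, unless something else is named; a barrier is counted from the reactant at its lowest located minimum.

I take the barrier first. The step has a 31.0 kcal/mol barrier in electronic energy above the reactant at its lowest located minimum at ωB97M-V/def2-TZVP//B3LYP-D3(BJ)/def2-SVP in the gas phase.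

Now the starting point. I count the same saddle point again and write down a 29.6 kcal/mol barrier in electronic energy above the minimum at the reactant end of the path at ωB97M-V/def2-TZVP//B3LYP-D3(BJ)/def2-SVP in the gas phase.

Next I hold the structures still and change the method. Keeping the structures of the saddle point and of the minima on both sides as B3LYP-D3(BJ)/def2-SVP gave them, the barrier in electronic energy above the reactant at its lowest located minimum in the gas phase is 27.9 kcal/mol at B3LYP-D3(BJ)/def2-SVP, 28.4 kcal/mol at B3LYP-D3(BJ)/6-31G(d), 25.9 kcal/mol at PBE0-D3(BJ)/def2-SVP, 31.1 kcal/mol at ωB97X-D/6-311+G(d,p) and 31.0 kcal/mol at ωB97M-V/def2-TZVP.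

I go through the shifts one at a time, beginning with the basis set. Going from B3LYP-D3(BJ)/def2-SVP to B3LYP-D3(BJ)/6-31G(d)//B3LYP-D3(BJ)/def2-SVP, in electronic energy in the gas phase, moves the barrier, counted from the reactant at its lowest located minimum, by 0.5 kcal/mol, which counts as about the same.

I move on to the second shift. Going from B3LYP-D3(BJ)/def2-SVP to PBE0-D3(BJ)/def2-SVP//B3LYP-D3(BJ)/def2-SVP, in electronic energy in the gas phase, lowers the barrier, counted from the reactant at its lowest located minimum, by 2.0 kcal/mol.

Then the third. Going from B3LYP-D3(BJ)/def2-SVP to ωB97X-D/6-311+G(d,p)//B3LYP-D3(BJ)/def2-SVP, in electronic energy in the gas phase, raises the barrier, counted from the reactant at its lowest located minimum, by 3.2 kcal/mol.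

The surrounding medium comes last, with two solvents and two models for each. I begin with the first solvent: going from the gas phase to a conductor-like polarizable continuum model of toluene at B3LYP-D3(BJ)/def2-SVP, in electronic energy, moves the barrier, counted from the reactant at its lowest located minimum, by 0.2 kcal/mol, which counts as about the same, and going from the gas phase to the SMD (solvation model based on density) continuum model of toluene at B3LYP-D3(BJ)/def2-SVP, in electronic energy, moves the barrier, counted from the reactant at its lowest located minimum, by 0.4 kcal/mol, which counts as about the same.

I turn to the second solvent: going from the gas phase to a conductor-like polarizable continuum model of acetonitrile at B3LYP-D3(BJ)/def2-SVP, in electronic energy, moves the barrier, counted from the reactant at its lowest located minimum, by 0.6 kcal/mol, which counts as about the same, and going from the gas phase to the SMD (solvation model based on density) continuum model of acetonitrile at B3LYP-D3(BJ)/def2-SVP, in electronic energy, moves the barrier, counted from the reactant at its lowest located minimum, by 0.9 kcal/mol, which counts as about the same.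

One question remains: where does the step lead? The path ends with a -8.5 kcal/mol reaction energy in electronic energy between the minima at the two ends of the path at B3LYP-D3(BJ)/def2-SVP in the gas phase. The step has a -6.8 kcal/mol reaction energy in electronic energy between the minima at the two ends of the path at ωB97M-V/def2-TZVP//B3LYP-D3(BJ)/def2-SVP in the gas phase.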